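Which bonds are new and which are gone in the step `C[Si:1](C)(C)[CH2:4][C:9](c1cc(F)cc(F)c1)=[O:2]>>C[Si:1](C)(C)[O:2][C:9](c1cc(F)cc(F)c1)=[CH2:4]`, and what stands at the reacting atoms? On the left side stands a ketone: the carbonyl carbon C9 carries O2 by a double bond, a phenyl ring with a fluorine atom at each of its two meta positions, and the methylene carbon C4. C4 carries two hydrogens and the silicon atom Si1 of a trimethylsilyl group, and O2 has no partner other than C9. On the right side stands a silyl enol ether: Si1 with its three methyl groups sits on O2, O2 joins Si1 to C9, and C9 carries the fluorinated ring and, by a double bond, C4 as a terminal methylene group. Both molecules are neutral, and they are isomers of each other. The step drawn here, read from left to right, is a 1,3-shift of a silyl group from carbon to oxygen. On the product side the new bond is Si1-O2, and the bond that is gone is Si1-C4. The silicon atom passes from C4 to O2, the two ends of the three-atom chain that has C9 at its centre. C4-C9 rises to a double bond, and C9-O2 drops to a single bond. One set of geometries, optimised at B3LYP-D3(BJ)/def2-SVP, serves both levels; electronic energies in the gas phase are used throughout; reaction energies are differences between the reactant and the product, each at its lowest located minimum. At B3LYP-D3(BJ)/def2-SVP this step's reaction energy is -7.2 kcal/mol; at ωB97M-V/def2-TZVP it is -9.7 kcal/mol: a shift of -2.5 kcal/mol. Within the class, over 203 counted steps, the median shift is -1.8 kcal/mol and eight of ten fall between -2.6 kcal/mol and -0.4 kcal/mol; among those counted, this step lies inside that span. For a further step of this class, the reaction energy at ωB97M-V/def2-TZVP is estimated as the one at B3LYP-D3(BJ)/def2-SVP less 1.8 kcal/mol, with a margin of 1.4 kcal/mol, as far as that span reaches from the median; it is the shift's spread that the margin measures: how near either level comes to the true value is another matter. For this step the rule yields -7.2 kcal/mol less 1.8 kcal/mol, that is -9.0 kcal/mol; the value computed at ωB97M-V/def2-TZVP is -9.7 kcal/mol, 0.7 kcal/mol away, inside the margin.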